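`C/[CH:5]=[CH:4]/[CH2:9][O:8]/[CH:2]=[CH:7]/c1ccc([N+](=O)[O-])cc1`

What happens at the saddle point when the group on C7 is a 4-nitrophenyl ring in place of a cyclopropyl ring?

The 4-nitrophenyl member is drawn as `C/[CH:5]=[CH:4]/[CH2:9][O:8]/[CH:2]=[CH:7]/c1ccc([N+](=O)[O-])cc1>>C[C@@H:5]([CH:4]=[CH2:9])[C@H:7](c1ccc([N+](=O)[O-])cc1)[CH:2]=[O:8]`, and the cyclopropyl member as `C/[CH:5]=[CH:4]/[CH2:9][O:8]/[CH:2]=[CH:7]/C1CC1>>C[C@H:5]([CH:4]=[CH2:9])[C@@H:7](C1CC1)[CH:2]=[O:8]`. In each, C7-C5 forms and O8-C9 breaks. C2-O8 rises to a double bond, and so does C9-C4, while C7-C2 and C4-C5 each drop to a single bond. The varied group stands on C7, an atom that gains a bond. The two reactions differ in that group and in nothing else.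

Does the exchange of groups move the barrier, and in which direction? Unless something else is named, an energy here is an electronic energy at ωB97M-V/def2-TZVP on geometries from B3LYP-D3(BJ)/def2-SVP in the gas phase and a barrier is counted from the reactant at its lowest located minimum. The calculation finds that going from the cyclopropyl member to the 4-nitrophenyl member lowers the barrier in electronic energy above the reactant at its lowest located minimum at ωB97M-V/def2-TZVP//B3LYP-D3(BJ)/def2-SVP in the gas phase by 1.4 kcal/mol, from 35.6 kcal/mol to 34.2 kcal/mol.

What do the two saddle points look like at the atom that carries the group? At each of them the reacting atoms form a ring of six atoms, a boat. The new bond at C7 is C7-C5. For this bond and those that come next, bond orders are Wiberg bond orders in the IAO basis and charges are IAO charges, at B3LYP-D3(BJ)/def2-SVP. In the optimised structures, the two members are about the same in the C7-C5 distance, the charge on O8 and the charge on C9, all at the transition state.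

And the bond that breaks? For O8-C9, the saddle points show an O8-C9 distance of 2.11 Å at the transition state of the 4-nitrophenyl member and an O8-C9 distance of 2.08 Å at the transition state of the cyclopropyl member.

Which of the two bonds has come further in each member? Here at the transition state of the 4-nitrophenyl member, C7-C5 is less advanced than O8-C9, and at the transition state of the cyclopropyl member, C7-C5 is less advanced than O8-C9.

Where on the path do the saddle points stand? The transition state is central in both members.

What charge sits on the two carbons that are joining? On the atom that carries the group, the charge on C7 at the transition state of the cyclopropyl member, -0.18 e, is more positive than that at the transition state of the 4-nitrophenyl member, -0.21 e. On its new partner, the charge on C5 at the transition state of the 4-nitrophenyl member, -0.03 e, is more positive than that at the transition state of the cyclopropyl member, -0.06 e.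

Where does the step end? Each product has C7 bonded to C5, with a double bond between C2 and O8. As computed, the reaction energy in electronic energy between the reactant and the product, each at its lowest located minimum at ωB97M-V/def2-TZVP//B3LYP-D3(BJ)/def2-SVP in the gas phase for the cyclopropyl member, -15.7 kcal/mol, is lower than that for the 4-nitrophenyl member, -12.8 kcal/mol.

What do the barriers come to with the method used for the geometries? In the calculation, the barrier in electronic energy above the reactant at its lowest located minimum at B3LYP-D3(BJ)/def2-SVP in the gas phase for the 4-nitrophenyl member, 27.3 kcal/mol, is lower than that for the cyclopropyl member, 28.6 kcal/mol.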